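Look at what is drawn around the reacting atoms in the methoxymethyl member, `C/[N:8]=[C:4](/[O:1][c:9]1ccc(COC)cc1)C(F)(F)F`, and the nitro member, `C/[N:8]=[C:4](/[O:1][c:9]1ccc([N+](=O)[O-])cc1)C(F)(F)F`. Ring carbon C9 carries O1, O1 is joined to C4, and C4 carries a trifluoromethyl group and a double bond to N8, which bears a methyl group. The aryl group walks from oxygen to nitrogen: C9-N8 forms, C9-O1 breaks, O1-C4 rises to a double bond and C4-N8 drops to a single bond. All of that is the same in both members. The one change sits on the ring carbon opposite C9, where a methoxymethyl group is swapped for a nitro group. That carbon neither gains nor loses a bond, and it is not next to an atom that does.

The forecaster reasoned that N8 would add to C9 while O1 was still attached and that the ring would take up negative charge. It thought that a nitro group opposite C9 would spread that charge through the ring onto its own oxygens. The forecaster judged that the methoxymethyl group would offer nothing of the kind, because its saturated carbon would keep it from conjugating with the ring. The forecaster concluded that the nitro member would have the lower barrier. It guessed the size of the gap as well.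

Barriers are counted from the reactant at its lowest located minimum; unless something else is named they are given in electronic energy, in the gas phase, at ωB97M-V/def2-TZVP//B3LYP-D3(BJ)/def2-SVP. The blind forecast that the nitro member would have the lower barrier holds: the barrier in electronic energy above the reactant at its lowest located minimum at ωB97M-V/def2-TZVP//B3LYP-D3(BJ)/def2-SVP in the gas phase for the nitro member, 39.7 kcal/mol, is lower than that for the methoxymethyl member, 43.8 kcal/mol. On the width of the gap, the blind forecast of 7.0 kcal/mol for the gap by which the nitro member would lie below the other, both barriers taken in electronic energy above the reactant at its lowest located minimum at ωB97M-V/def2-TZVP//B3LYP-D3(BJ)/def2-SVP in the gas phase, came out 2.9 kcal/mol too large. Going from the nitro group to the methoxymethyl group in the calculation, the barrier in electronic energy above the reactant at its lowest located minimum at ωB97M-V/def2-TZVP//B3LYP-D3(BJ)/def2-SVP in the gas phase of the methoxymethyl member lies 4.1 kcal/mol above that of the nitro member.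

Next come the two transition states. Both bonds to the ring end on C9, opposite the group that was swapped. A chemist looking at that carbon asks about the incoming nitrogen and then the departing oxygen. Charges are IAO charges and bond orders are Wiberg bond orders in the IAO basis, at B3LYP-D3(BJ)/def2-SVP. For the incoming nitrogen, C9-N8 at the transition state of the methoxymethyl member, 1.93 Å, is longer than that bond at the transition state of the nitro member, 1.82 Å. On the departing oxygen's side, C9-O1 at the transition state of the nitro member, 1.69 Å, is shorter than that bond at the transition state of the methoxymethyl member, 1.81 Å. How evenly do the two bonds change in the methoxymethyl member? C9-O1 and C9-N8 are about equally far along at the transition state of the methoxymethyl member. Seen along the path, the transition state is central in both members.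

Where the step ends is the next thing to check. The reaction energy in electronic energy between the separate, relaxed molecules of the two sides at ωB97M-V/def2-TZVP//B3LYP-D3(BJ)/def2-SVP in the gas phase for the methoxymethyl member, -21.7 kcal/mol, is lower than that for the nitro member, -19.8 kcal/mol.

Back at the transition states, three atoms carry charges worth setting side by side. At the ring carbon, the charge on C9 at the transition state of the nitro member, 0.26 e, is more positive than that at the transition state of the methoxymethyl member, 0.23 e. The departing oxygen comes next: the charge on O1 at the transition state of the methoxymethyl member, -0.39 e, is more negative than that at the transition state of the nitro member, -0.36 e. At the incoming nitrogen, the charge on N8 at the transition state of the methoxymethyl member, -0.24 e, is more negative than that at the transition state of the nitro member, -0.20 e. Which way does the charge on N8 go with the barrier in this pair?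

In this pair the lower barrier in electronic energy above the reactant at its lowest located minimum at ωB97M-V/def2-TZVP//B3LYP-D3(BJ)/def2-SVP in the gas phase goes with the less negative charge on N8 at the transition state.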